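`[CH:9]#[N+:2][O-:6].C=CCN1C(=O)[CH:1]=[CH:8]C1=O>>C=CCN1C(=O)[C@@H:1]2[CH:9]=[N:2][O:6][C@@H:8]2C1=O`

`C[C:9]#[N+:2][O-:6].C=CCN1C(=O)[CH:1]=[CH:8]C1=O>>C=CCN1C(=O)[C@@H:1]2[C:9](C)=[N:2][O:6][C@@H:8]2C1=O`

Read from left to right, both reactions drawn here are of one class: each is a 1,3-dipolar cycloaddition of a nitrile oxide to an alkene.

The one change between the two drawings is on C9, the carbon end of the nitrile oxide: the hydrogen member has a hydrogen there, and the methyl member has a methyl group. That group sits directly on an atom that gains a bond. Everything else is the same in both reactions. The partner is a maleimide with an allyl group on its nitrogen: a five-membered imide ring in which the C1-C8 double bond lies between the two carbonyl carbons. The nitrile oxide is a chain of three atoms, C9, N2 and O6, with a positive charge on N2 and a negative charge on O6. Two bonds form: C9-C1 and O6-C8. No bond is drawn as breaking. C1-C8 drops to a single bond, and C9-N2, a triple bond in the nitrile oxide, is a double bond in the product. The allyl double bond is left alone. Each product is a bicycle: a new five-membered ring of C9, N2, O6, C8 and C1, an isoxazoline, fused to the imide ring along C1-C8, with the formal charges gone. C9 carries its hydrogen or its methyl group into the product.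

At 1.0 kcal/mol or less a gap counts as too close to call; electronic energy and the gas phase hold for every barrier here; one set of geometries, from B3LYP-D3(BJ)/def2-SVP, serves both levels; a barrier means, for both members, the height above the separated molecules. At B3LYP-D3(BJ)/def2-SVP the barrier is 6.3 kcal/mol for the hydrogen member and 2.6 kcal/mol for the methyl member; between the two lies a gap of 3.7 kcal/mol, the methyl member being the lower. The barriers at B3LYP-D3(BJ)/def2-TZVP are 8.6 kcal/mol for the hydrogen member and 6.0 kcal/mol for the methyl member: the methyl member has the lower one, by 2.6 kcal/mol. The change from B3LYP-D3(BJ)/def2-SVP to B3LYP-D3(BJ)/def2-TZVP moves the hydrogen member's barrier by +2.3 kcal/mol and the methyl member's by +3.4 kcal/mol: the gap (the methyl member's barrier less the hydrogen member's) goes from -3.7 kcal/mol to -2.6 kcal/mol and so moves by 1.1 kcal/mol. Taking the counted pairs of the class together, 781 pairs of 884 reactions, a barrier's move has a median size of 2.8 kcal/mol, a gap's move one of 0.3 kcal/mol, and eight of ten gaps move by no more than 0.7 kcal/mol; counted over the 445 pairs whose gap is called at B3LYP-D3(BJ)/def2-SVP: the same order at B3LYP-D3(BJ)/def2-TZVP in 378, the other order in none, too close to call in 67; the count holds this pair too. Turning to a further pair of the class, the estimate of the gap at B3LYP-D3(BJ)/def2-TZVP is the gap at B3LYP-D3(BJ)/def2-SVP, to within 0.7 kcal/mol in eight cases of ten; a single barrier is another matter: its median move, 2.8 kcal/mol, is at least twice the gap's, 0.3 kcal/mol; how true either level is lies outside these numbers. Here the gap moves by 1.1 kcal/mol and so lies beyond the 0.7 kcal/mol that eight of ten keep; and the order stands: the lower barrier is the methyl member's at B3LYP-D3(BJ)/def2-SVP and at B3LYP-D3(BJ)/def2-TZVP.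

How often such an estimate holds was counted on some computed cases of the class; for further cases it may hold less often.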